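Let us start with what is drawn: `[H]/[N:9]=[CH:2]\[CH2:1][CH:4](O)[CH3:5]`. The imine nitrogen N9 is doubly bonded to C2, C2 is joined to the methylene C1, and C1 to the carbinol carbon C4, which bears a hydroxyl group and the methyl carbon C5. Count round from N9 through C2, C1, C4 and C5 to the methyl hydrogen H5, and we have a ring of six atoms. The products are `C=CO` and `C=CN`. So N9-H5 forms, C5-H5 breaks and C4-C1 breaks. Along the way C4-C5 rises to a double bond, C1-C2 rises to a double bond, and C2-N9 drops to a single bond.

What would one expect from the structures alone? The forecaster reasoned that an all-carbon version of such a fragmentation should be very costly, that nitrogen as the hydrogen acceptor should ease it, and that the hydroxyl group should help the departure of the methylene carbon. The unactivated methyl hydrogen, it argued, should still keep the barrier substantial. For the geometry it expected the light hydrogen to sit about midway between its two partners while the heavy carbon-carbon bond would only be stretched, and so it named the new bond to nitrogen as the further advanced of the two.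

Now the saddle point, at B3LYP-D3(BJ)/def2-SVP in the gas phase. This level gives N9-H5 at 1.35 Å and C5-H5 at 1.35 Å and C4-C1 at 2.40 Å at the transition state. On the hydrogen's new contact: the forecast of 1.30 Å for N9-H5 came out 0.05 Å too short, which counts as a hit. On the cleaving backbone: the forecast of 2.10 Å for C4-C1 came out 0.30 Å too short.

How far has each bond come? By bond order, N9-H5 has come 47% of the way from its reactant to its product Wiberg bond order, and C4-C1 has come 69% of the way from its reactant to its product Wiberg bond order. Among the two breaking bonds, at the transition state C5-H5 is less advanced than C4-C1. On the forecaster's pair: the blind forecast that N9-H5 would be further along than C4-C1 at the transition state is one that the numbers lean against: they put C4-C1 ahead, though not by enough on every measure for a firm call. Where does the saddle point lie overall? Here this is a central transition state, and the path runs in one stage.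

Only now the energy. The step ends at a reaction energy of 17.7 kcal/mol in electronic energy between the minima at the two ends of the path. For the climb this level gives a barrier of 53.9 kcal/mol in electronic energy. On that count, the forecast of 42.0 kcal/mol for the barrier in electronic energy came out 11.9 kcal/mol too low. This step's barrier is better taken from ωB97M-V/def2-TZVP, which on the same geometries gives 61.7 kcal/mol.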